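`C[C@H]1C[N:9]=[CH:6]O1`

Question: how does H6 travel from C6 to N9 in the ring of `C[C@H]1CN=CO1`, where on the path does the transition state lie, and how high is the barrier?

The reactant, with labels `C[C@H]1C[N:9]=[CH:6]O1`, is a ring of five atoms. C6 carries H6, is drawn with a double bond to N9, and has the ring oxygen as its other neighbour. N9 is bonded on its other side to a methylene group, and the ring carbon next to that one bears the methyl group and closes the ring to the oxygen. In the product `C[C@H]1C[NH:9][C-:6]=[O+]1` the hydrogen stands on nitrogen. C6-H6 breaks and N9-H6 forms. N9-C6 drops to a single bond as drawn, while C6 is left with a formal negative charge and a drawn double bond to a formally positive oxygen. The three reacting atoms C6, N9 and H6 make a ring of three atoms at the transition state.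

What would one expect from the structures alone? The forecaster reasoned that the product would be much the weaker partner in stability, so that the step should cost a great deal of energy. It reasoned further that a hydrogen bridging two neighbouring atoms should have an acute angle and poor overlap, and it expected this to add a cost of its own to the barrier. The forecaster argued that a step so costly should have its transition state late on the path. The forecaster reasoned that the loss of the old bond and the gain of the new one would be coupled motions of one and the same atom, so that the two should change together. It expected a single stage through one transition state, and it expected that no intermediate would appear.

Now the path itself, followed from the reactant end. Two conventions are needed for it. For the energies, the level is B3LYP-D3(BJ)/def2-SVP in the gas phase and the energies are given in electronic energy, unless something else is named; a barrier is counted from the minimum at the reactant end of the path. For the bonds, by bond order is meant the Wiberg bond order in the IAO basis, by charge the IAO charge.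

The place to look at is the top of the climb, where H6 stands between its two partners: 44% into the stretch of the path in which the bonds change, the electronic energy at B3LYP-D3(BJ)/def2-SVP in the gas phase stands at 71.2 kcal/mol above the minimum at the reactant end of the path; N9-H6 is 1.29 Å long (bond order 0.39), C6-H6 is 1.28 Å long (0.49). On the location of the saddle point, the transition state lies at 44% of the stretch of the path in which the bonds change. On the position, the blind forecast that the transition state would be late does not hold: judged by how far the bond changes have come, the transition state is central.

How high is the climb? The calculation gives a 71.2 kcal/mol barrier in electronic energy above the minimum at the reactant end of the path at B3LYP-D3(BJ)/def2-SVP in the gas phase. An energy at a second level on the same geometry gives a 69.9 kcal/mol barrier in electronic energy above the minimum at the reactant end of the path at ωB97M-V/def2-TZVP//B3LYP-D3(BJ)/def2-SVP in the gas phase. On the height, the blind forecast of 78.0 kcal/mol for the barrier in electronic energy above the minimum at the reactant end of the path at B3LYP-D3(BJ)/def2-SVP in the gas phase came out 6.8 kcal/mol too high.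

How do the two bonds to H6 stand relative to each other? The calculation finds that at the transition state, C6-H6 and N9-H6 are about equally far along. On the sequence, the blind forecast that the two bonds would change together along the path is left without a verdict here.

Beyond the top, what there is to look at is the hydrogen close to nitrogen and its remaining contact with carbon near the product end of the stretch: 91% into the stretch of the path in which the bonds change, the electronic energy at B3LYP-D3(BJ)/def2-SVP in the gas phase stands at 48.0 kcal/mol above the minimum at the reactant end of the path; N9-H6 is 1.05 Å long (bond order 0.82), C6-H6 is 1.64 Å long (0.07).

On the shape of the path as a whole, the blind forecast that the path would run in one stage holds: the path has a single stage.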